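The bonds to be made and broken are read from the reaction `[H]/N=[CH:6]\[O:4]C[C:8](C)=[CH2:3]>>[H]/N=[CH:6]\[CH2:3][C:8]1(C)C[O:4]1`: C6-C3 and C8-O4 form, C6-O4 breaks, and C8-C3 drops to a single bond. The steps of one class all share one pattern of changing bonds between the same elements; in this step a carbon-carbon bond forms, a carbon-oxygen bond forms, a carbon-oxygen bond breaks and a carbon-carbon double bond becomes a single bond; the members are steps that start from one molecule, taken from a public data set and computed anew. In the steps of one class the same bonds change and the same ones share an atom; the members have at most 10 non-hydrogen atoms. The reactant is an open chain with one methyl branch. At one end stands a nitrogen that bears a hydrogen and is double-bonded to C6. C6 carries one hydrogen and a single bond to O4. O4 is also bonded to a methylene carbon, and that carbon is bonded to C8. C8 has three substituents as drawn: this methylene carbon, a methyl group and the terminal methylene carbon C3, joined to it by the double bond. O4 and C8 are one carbon apart in the reactant, and C6 reaches C3 only through O4, the methylene carbon and C8. At the saddle point C6, C3, C8 and O4 form a ring of four atoms. New in the product is a three-membered ring of O4, C8 and the methylene carbon. C8 now bears O4, that ring carbon, the methyl group and C3. C3 is a methylene carbon between C8 and C6, and C6 bears C3 in place of O4. The two barriers told here count from the minimum at the reactant end of the path; in this class one molecule passes through the saddle point; all at B3LYP-D3(BJ)/def2-SVP in the gas phase, the geometries and harmonic frequencies too. No vibration is ever at rest; what all of them keep at absolute zero is the zero-point energy, and its change enters the barrier. -2.4 kcal/mol: that is the correction of this step, whose barrier is 76.3 kcal/mol in electronic energy and 73.9 kcal/mol with zero-point energy. In the 120 steps counted for this class the median correction is -2.5 kcal/mol, four in five from -3.4 kcal/mol to -1.7 kcal/mol; this step's correction lies inside that range. The rule to carry over: electronic barrier less 2.5 kcal/mol gives the barrier with zero-point energy, within 0.9 kcal/mol for at least four in five counted steps. Checked on this step itself: 73.8 kcal/mol from the rule, 73.9 kcal/mol from the calculation, a distance of 0.1 kcal/mol, inside the margin.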